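Given `CO[C@@H:8]1[CH:9]=[C:6](c2ccoc2)[C:2]1=O>>CO/[CH:8]=[CH:9]/[C:6](c1ccoc1)=[C:2]=O`, what happens to the bonds on the way across, and how high is the barrier?

Let us begin with the bonds. One bond has to break, C2-C8, and no new link between atoms has to be made. The drawing also shows bonds that change their order. C6-C9 drops to a single bond. C9-C8 rises to a double bond. C2-C6 rises to a double bond.

Now read the two sides with care. The reactant, `CO[C@@H]1C=C(c2ccoc2)C1=O`, holds a four-membered carbon ring with a carbonyl group in it, and it carries a five-membered ring with one oxygen as a substituent. With its labels it is `CO[C@@H:8]1[CH:9]=[C:6](c2ccoc2)[C:2]1=O`. C2 carries the carbonyl oxygen, C6 carries the five-membered ring, and C8 carries the methoxy group and a hydrogen. C9 carries a hydrogen. C2 is joined to both C6 and C8, and C9 links C6 to C8. The product, `CO/[CH:8]=[CH:9]/[C:6](=[C:2]=O)c1ccoc1`, is an open chain: the methoxy group stands on C8, C8 is joined to C9, C9 to C6, and C6 to C2, while C2 is doubly bound to its oxygen.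

The step drawn here, read from left to right, is an electrocyclic ring opening of a cyclobutenone to a vinylketene.

For the numbers along the path, the setting, unless another is named: electronic energy, B3LYP-D3(BJ)/def2-SVP, the gas phase, with a barrier measured from the minimum at the reactant end of the path. In what comes, by bond order is meant the Wiberg bond order in the IAO basis, by charge the IAO charge.

The bond to watch is C2-C8, the one that has to break. In the calculation, 1% of the way along the stretch of the path in which the bonds change, the electronic energy at B3LYP-D3(BJ)/def2-SVP in the gas phase lies 6.7 kcal/mol above the minimum at the reactant end of the path; C2-C8 measures 1.64 Å (bond order 0.84).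

Where does the transition state lie? The transition state comes at 55% of the stretch of the path in which the bonds change. The path runs in one stage.

How high is the barrier? The climb comes to a barrier of 21.9 kcal/mol in electronic energy above the minimum at the reactant end of the path at B3LYP-D3(BJ)/def2-SVP in the gas phase. Beside it stands a barrier of 25.7 kcal/mol in electronic energy above the minimum at the reactant end of the path at ωB97M-V/def2-TZVP//B3LYP-D3(BJ)/def2-SVP in the gas phase.

What does C2-C8 look like at that summit? The computed structure tells us that 55% of the way along the stretch of the path in which the bonds change, the electronic energy at B3LYP-D3(BJ)/def2-SVP in the gas phase lies 21.9 kcal/mol above the minimum at the reactant end of the path; C2-C8 measures 2.09 Å (bond order 0.41).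

How far has the breaking bond come at the transition state? Early or late is judged here by the bond order: the breaking bond has come 56% of its way at the transition state (early under 40%, late over 60%), which makes it central; the place on the way, in per cent of the stretch, is a second measure.

Where on the stretch does C2-C8 reach the middle of its change? C2-C8 has made half of its change by 52% of the stretch of the path in which the bonds change.

Beyond the transition state, C2-C8 is again the bond to look at. On the computed path, 98% of the way along the stretch of the path in which the bonds change, the electronic energy at B3LYP-D3(BJ)/def2-SVP in the gas phase lies 10.1 kcal/mol above the minimum at the reactant end of the path; C2-C8 measures 2.54 Å (bond order 0.08).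

The path goes on beyond the point at 98% of that stretch: the energy there is still 13.4 kcal/mol above the minimum at the product end of the path. The step as a whole has a -3.3 kcal/mol reaction energy in electronic energy between the minima at the two ends of the path at B3LYP-D3(BJ)/def2-SVP in the gas phase.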